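`CC(=O)[N-:7][N+:8](C)=[CH2:2].Cl[C:6]#[CH:1]>>CC(=O)[N:7]1[N:8](C)[CH2:2][C:6](Cl)=[CH:1]1`

`CC(=O)[N-:7][N+:8](C)=[CH2:2].C[C:6]#[CH:1]>>CC(=O)[N:7]1[N:8](C)[CH2:2][C:6](C)=[CH:1]1`

As drawn, from left to right, either reaction is a 1,3-dipolar cycloaddition of an azomethine imine to an alkyne.

The single change between the two structures is the group on C6 of the alkyne: a chlorine atom in the chloro member, a methyl group in the methyl member. The other alkyne carbon, C1, carries a hydrogen in both, and C6-C1 is the triple bond. The second molecule is the same azomethine imine in both reactions. N7 carries an acetyl group and a negative formal charge. N8 carries a methyl group and a positive formal charge, and it is double-bonded to the methylene carbon C2. Two bonds form in each reaction: C2-C6 joins the methylene carbon to the substituted alkyne carbon, and N7-C1 joins the acetylated nitrogen to the alkyne carbon that bears hydrogen. C2-N8 drops to a single bond, and C6-C1 drops to a double bond. No bond breaks. The changed group stands directly on C6, an atom that gains a bond. Each product is a neutral five-membered ring of two nitrogens and three carbons. In that ring N7 keeps its acetyl group and N8 its methyl group, the double bond lies between C1 and C6, and C6 bears the chlorine atom in the chloro member and the methyl group in the methyl member.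

The barriers are given at B3LYP-D3(BJ)/def2-SVP, in the gas phase, all of them; for either member a barrier is the height above the separated molecules; one set of geometries, from B3LYP-D3(BJ)/def2-SVP, serves both kinds of energy, and the harmonic frequencies come from there too; which barrier is the lower is said only for gaps over 1.0 kcal/mol; 298.15 K and 1 atm, ideal gas, are the conditions of the free energies; two freely moving molecules have become one body at the saddle point, which trades translation and rotation for vibration, and the free energy counts this trade where the electronic energy does not.

In electronic energy one finds a barrier of 6.9 kcal/mol for the chloro member and of 8.7 kcal/mol for the methyl member; the chloro member's is the lower by 1.8 kcal/mol.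

The chloro member comes to a barrier of 18.8 kcal/mol in free energy, the methyl member to one of 21.7 kcal/mol: the chloro member has the lower barrier, by 2.9 kcal/mol.

From electronic energy to free energy the chloro member's barrier moves by +11.9 kcal/mol and the methyl member's by +13.0 kcal/mol; the gap, the methyl member's barrier less the chloro member's, goes from +1.8 kcal/mol to +2.9 kcal/mol: a move of 1.1 kcal/mol.

Across 150 counted pairs of 171 reactions in this class, by size, the median move is 13.8 kcal/mol for a barrier and 0.6 kcal/mol for a gap, and eight gaps of ten move by 1.0 kcal/mol or less; 104 of the pairs have a gap that is called in electronic energy: in free energy the order is kept in 91 of these, turned round in none and too close to call in 13; this pair is among those counted.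

With a further pair of the class in view, what the gap is in electronic energy serves as the estimate in free energy, and eight of ten stay within 1.0 kcal/mol of that; against a gap's 0.6 kcal/mol, a barrier's own median move is 13.8 kcal/mol: twice as much or more; what is counted is what the change of the kind of energy does to a pair's gap, not the error of the harmonic treatment.

With 1.1 kcal/mol, the move of this pair's gap lies beyond the allowance of 1.0 kcal/mol; the order of the two holds, with the chloro member the lower in electronic energy as in free energy.

How often such an estimate holds was counted on some computed cases of the class; for further cases it may hold less often.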